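`C[C:1]([CH:3]=[CH2:7])=[CH2:4].N#C[C:9]#[C:2]C#N>>C[C:1]1=[CH:3][CH2:7][C:9](C#N)=[C:2](C#N)[CH2:4]1`

`Cl[C:1]([CH:3]=[CH2:7])=[CH2:4].N#C[C:9]#[C:2]C#N>>N#C[C:9]1=[C:2](C#N)[CH2:4][C:1](Cl)=[CH:3][CH2:7]1`

The two reactions drawn here belong to one class: read from left to right, each is a Diels-Alder reaction with an alkyne as the dienophile.

Both reactions share one dienophile, the alkyne C9-C2, which carries a cyano group on each of its two carbons, and one diene skeleton: methylene ends C4 and C7, inner carbons C1 and C3, double bonds C1-C4 and C3-C7, joined through C1-C3. The diene of the methyl member is isoprene, and that of the chloro member is chloroprene. In each reaction two bonds form in the same step, C7-C9 and C4-C2, and each joins a methylene end of the diene to an alkyne carbon. C1-C4 drops to a single bond, C7-C3 drops to a single bond, and C3-C1 rises to a double bond. C9-C2 is triple in the alkyne and double in the product. The one group that differs stands on C1: a methyl group in the methyl member, a chlorine atom in the chloro member. C1 forms no new bond itself; it is bonded directly to C4, which does. Each product is a six-membered carbon ring with ring double bonds C1-C3 and C9-C2, cyano groups on C9 and C2, and ring methylene carbons at C4 and C7.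

Either member's barrier starts from the separated molecules; the numbers compared are barriers at B3LYP-D3(BJ)/def2-SVP in the gas phase; both kinds of energy are asked on one set of geometries, optimised at B3LYP-D3(BJ)/def2-SVP, with the harmonic frequencies from there; two barriers that lie 1.0 kcal/mol or less apart count as too close to call; the free energies are for 298.15 K, each molecule taken as an ideal gas at 1 atm; the free energy, unlike the electronic energy, counts that two separate molecules give up free motion to reach one saddle point. In electronic energy one finds a barrier of 10.8 kcal/mol for the methyl member and of 12.6 kcal/mol for the chloro member; the gap is 1.8 kcal/mol, and the lower barrier is the methyl member's. In free energy, the methyl member has a barrier of 21.8 kcal/mol and the chloro member one of 24.2 kcal/mol; the methyl member's is the lower by 2.4 kcal/mol. With the change of the kind of energy the methyl member's barrier moves by +11.0 kcal/mol and the chloro member's by +11.6 kcal/mol; the chloro member's barrier less the methyl member's makes a gap of +1.8 kcal/mol before the change and of +2.4 kcal/mol after, a move of 0.6 kcal/mol. Among 67 counted pairs that 89 reactions of the class form, a gap moves by 0.3 kcal/mol in the median where a barrier moves by 12.2 kcal/mol (sizes alone), and by 0.7 kcal/mol or less in eight pairs of ten; where the gap is called in electronic energy, in 44 pairs, the order holds in free energy in 41, turns in none and is too close to call in 3; this pair is one of those counted. Where a further pair of the class comes in, the estimate of the gap in free energy is the gap in electronic energy, to within 0.7 kcal/mol in eight cases of ten; a barrier by itself moves by 12.2 kcal/mol in the median, at least twice as far as a gap (0.3 kcal/mol); the 0.7 kcal/mol comes from the spread of the gaps' moves and holds nothing of the error of the harmonic treatment. This pair's gap moves by 0.6 kcal/mol, within the 0.7 kcal/mol that eight of ten keep; and the order stands: the lower barrier is the methyl member's in electronic energy and in free energy.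

How often such an estimate holds was counted on some computed cases of the class; for further cases it may hold less often.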